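`C[B:2](C)[O:7][CH:4]=[CH2:5].[CH2:6]=[O:9]`

What does an ethyl group on C6 do to this reaction, compared with a hydrogen in the same place?

Let us begin with the drawing. One molecule is `C[B:2](C)[O:7][CH:4]=[CH2:5]`: B2 carries two methyl groups and O7, and O7 sits on C4, which is double-bonded to the terminal carbon C5. The other molecule is `[CH2:6]=[O:9]` in the hydrogen member and `CC[CH:6]=[O:9]` in the ethyl member. C6 is double-bonded to O9 in both, and it carries two hydrogens in the first and one hydrogen and an ethyl group in the second.

For the hydrogen member, the whole reaction is drawn as `C[B:2](C)[O:7][CH:4]=[CH2:5].[CH2:6]=[O:9]>>C[B:2](C)[O:9][CH2:6][CH2:5][CH:4]=[O:7]`. Two bonds form, C5-C6 and B2-O9, and O7-B2 breaks. C4-O7 rises to a double bond, while C5-C4 and O9-C6 each drop to a single bond. The reacting atoms form a ring of six atoms: B2, O7, C4, C5, C6 and O9. The group that varies therefore sits directly on an atom that gains a bond.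

The forecaster reasoned that an alkyl group on a carbonyl carbon would donate somewhat and leave C6 less electrophilic. It reasoned that the new C5-C6 bond would then form less readily. The forecaster expected the ethyl group to brush against a methyl group on boron as well. The forecaster concluded that the hydrogen member would have the lower barrier, and it guessed a size for the gap.

Energies are given in electronic energy at ωB97M-V/def2-TZVP//B3LYP-D3(BJ)/def2-SVP in the gas phase, unless something else is named, and a barrier is counted from the separated molecules. Now the order of the two barriers: the blind forecast that the hydrogen member would have the lower barrier holds: the barrier in electronic energy above the separated molecules at ωB97M-V/def2-TZVP//B3LYP-D3(BJ)/def2-SVP in the gas phase for the ethyl member, 3.6 kcal/mol, is higher than that for the hydrogen member, 2.1 kcal/mol. The blind forecast of 2.5 kcal/mol for the gap by which the hydrogen member would lie below the other, both barriers taken in electronic energy above the separated molecules at ωB97M-V/def2-TZVP//B3LYP-D3(BJ)/def2-SVP in the gas phase, came out 1.0 kcal/mol too large, which counts as a hit. With the ethyl group on C6, the barrier in electronic energy above the separated molecules at ωB97M-V/def2-TZVP//B3LYP-D3(BJ)/def2-SVP in the gas phase of the ethyl member lies 1.5 kcal/mol above that of the hydrogen member.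

Next we can look inside each transition state. Charges are IAO charges and bond orders are Wiberg bond orders in the IAO basis, at B3LYP-D3(BJ)/def2-SVP. Take C5-C6 in the hydrogen member, the bond at the varied carbon: at the transition state of the hydrogen member, B2-O9 is further along than C5-C6. The boron end of the ring comes next, and at the transition state of the hydrogen member, O7-B2 is less advanced than B2-O9.

Now the same questions for the ethyl group. At C6, O7-B2 and C5-C6 are about equally far along at the transition state of the ethyl member. Around boron, at the transition state of the ethyl member, O7-B2 is less advanced than B2-O9.

What about the ring as a whole? The transition state is early in both members, and the mean share of their change in bond order that the three forming and breaking bonds have made at the transition state of the hydrogen member, 31%, is smaller than that at the transition state of the ethyl member, 40%. How evenly do the bonds change? The synchronicity at the transition state of the hydrogen member, 0.75, is smaller than that at the transition state of the ethyl member, 0.82.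

The step ends in `C[B:2](C)[O:9][CH2:6][CH2:5][CH:4]=[O:7]` and `CC[C@H:6]([CH2:5][CH:4]=[O:7])[O:9][B:2](C)C`, each with B2 on O9 and an aldehyde group at C4. Setting the two sides of each step against one another, the reaction energy in electronic energy between the separate, relaxed molecules of the two sides at ωB97M-V/def2-TZVP//B3LYP-D3(BJ)/def2-SVP in the gas phase for the ethyl member, -25.8 kcal/mol, is higher than that for the hydrogen member, -31.8 kcal/mol.

Now the charges on the reacting atoms. The two members are about the same in the charge on C5 and the charge on B2, all at the transition state. C6 carries the varied group, and the charge on C6 at the transition state of the ethyl member, 0.24 e, is more positive than that at the transition state of the hydrogen member, 0.12 e. At O9, the charge on O9 at the transition state of the hydrogen member, -0.26 e, is more positive than that at the transition state of the ethyl member, -0.31 e.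

Does the charge on O9 go along with the barrier in this pair?

In this pair the lower barrier in electronic energy above the separated molecules at ωB97M-V/def2-TZVP//B3LYP-D3(BJ)/def2-SVP in the gas phase goes with the less negative charge on O9 at the transition state.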